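`Br[c:7]1[cH:3][cH:4]o[cH:2]1.CC(=O)/[CH:9]=[CH:6]/Cl`

Six atoms carry all the bond changes, and at the saddle point they form a ring of six: C2, C7, C3 and C4 from the furan, C6 and C9 from the enone. The furan is `Br[c:7]1[cH:3][cH:4]o[cH:2]1`, with bromine on C7. The alkene partner is `CC(=O)/[CH:9]=[CH:6]/Cl`, with chlorine on C6 and the acetyl group on C9.

Reading the drawn structures forward: C4-C6 forms and C2-C9 forms, so each carbon next to the ring oxygen picks up one alkene carbon. C4-C3 drops to a single bond, C7-C2 drops to a single bond, and C6-C9 drops to a single bond. C3-C7 rises to a double bond, and it keeps the bromine. What comes out is the oxygen-bridged bicycle `CC(=O)[C@@H:9]1[C@@H:2]2O[C@@H:4]([CH:3]=[C:7]2Br)[C@H:6]1Cl`. The shape of the transition state in the calculation is exo, with the enone s-cis.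

Note to self on how the energies were obtained. The saddle point and the minima on both sides were optimised at B3LYP-D3(BJ)/def2-SVP in the gas phase. Every other level is a single point on those structures. Convention for everything below: unless something else is named, an energy here is an electronic energy at B3LYP-D3(BJ)/def2-SVP in the gas phase, and a barrier is counted from the separated molecules.

Questions to keep in mind. How high is the barrier at the geometry's own level? What does each of the other three levels do to that number, and by how much? What does each level say about the reaction energy?

Shifts come before absolute values, taken one level after another. With the first change of level, going from B3LYP-D3(BJ)/def2-SVP to M06-2X/6-31G(d)//B3LYP-D3(BJ)/def2-SVP, in electronic energy in the gas phase, moves the barrier, counted from the separated molecules, by 0.5 kcal/mol, which counts as about the same. For the second, going from B3LYP-D3(BJ)/def2-SVP to M06-2X/def2-TZVP//B3LYP-D3(BJ)/def2-SVP, in electronic energy in the gas phase, raises the barrier, counted from the separated molecules, by 3.9 kcal/mol. For the third, going from B3LYP-D3(BJ)/def2-SVP to PBE0-D3(BJ)/def2-SVP//B3LYP-D3(BJ)/def2-SVP, in electronic energy in the gas phase, lowers the barrier, counted from the separated molecules, by 3.5 kcal/mol.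

Now the barriers themselves, in that order of levels: keeping the structures of the saddle point and of the minima on both sides as B3LYP-D3(BJ)/def2-SVP gave them, the barrier in electronic energy above the separated molecules in the gas phase is 15.6 kcal/mol at B3LYP-D3(BJ)/def2-SVP, 16.0 kcal/mol at M06-2X/6-31G(d), 19.5 kcal/mol at M06-2X/def2-TZVP and 12.1 kcal/mol at PBE0-D3(BJ)/def2-SVP.

Reaction energies get their own paragraph, again in that order. The optimisation level yields a -11.6 kcal/mol reaction energy in electronic energy between the separate, relaxed molecules of the two sides at B3LYP-D3(BJ)/def2-SVP in the gas phase. The next single point comes out as a -17.2 kcal/mol reaction energy in electronic energy between the separate, relaxed molecules of the two sides at M06-2X/6-31G(d)//B3LYP-D3(BJ)/def2-SVP in the gas phase. Then comes a -12.0 kcal/mol reaction energy in electronic energy between the separate, relaxed molecules of the two sides at M06-2X/def2-TZVP//B3LYP-D3(BJ)/def2-SVP in the gas phase. The remaining entry is a -20.3 kcal/mol reaction energy in electronic energy between the separate, relaxed molecules of the two sides at PBE0-D3(BJ)/def2-SVP//B3LYP-D3(BJ)/def2-SVP in the gas phase.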